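A: In `COC[C-:6]([N+:9]#[C:8]C)[C:5](C)=[O:2]>>COC[c:6]1[n:9][c:8](C)[o:2][c:5]1C` one bond has to be made, C8-O2, and none is marked as broken. C8-N9, drawn triple on the left, is a double bond of the ring on the right. C5-O2 drops to a single bond, and C6-C5 gains double-bond character.

B: What does the left side carry?

A: C6 bears the formal negative charge and the methoxymethyl group, N9 the formal positive charge. C5 holds a methyl group and the carbonyl oxygen O2, and C8 holds the other methyl group. The ring on the right runs through O2, C5, C6, N9 and C8.

A: The step drawn here, read from left to right, is a ring closure of a C-acyl nitrile ylide to an oxazole.

B: What is open, then? How high is the saddle point, and how does that height depend on the kind of energy quoted?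

A: For the ground rules, the level is ωB97M-V/def2-TZVP//B3LYP-D3(BJ)/def2-SVP in the gas phase and the energies are given in electronic energy, unless something else is named; a barrier is counted from the reactant at its lowest located minimum. On that footing the calculation finds a barrier of 1.0 kcal/mol in electronic energy above the reactant at its lowest located minimum at ωB97M-V/def2-TZVP//B3LYP-D3(BJ)/def2-SVP in the gas phase.

B: That is the bare electronic energy. What comes with the zero-point term?

A: The step then has a barrier of 0.8 kcal/mol in electronic energy with zero-point energy above the reactant at its lowest located minimum at ωB97M-V/def2-TZVP//B3LYP-D3(BJ)/def2-SVP in the gas phase.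

B: And the enthalpy?

A: Here the closure shows a barrier of 0.3 kcal/mol in enthalpy above the reactant at its lowest located minimum at ωB97M-V/def2-TZVP//B3LYP-D3(BJ)/def2-SVP in the gas phase.

B: Now the free energy.

A: That quantity is the gap between the saddle point and the reactant at constant temperature and pressure, thermal motion included, and it enters the rate constant of the step. The calculation places a barrier of 2.0 kcal/mol in free energy (harmonic, 1 atm) above the reactant at its lowest located minimum at ωB97M-V/def2-TZVP//B3LYP-D3(BJ)/def2-SVP in the gas phase.

B: How far does that conversion move the barrier?

A: Going from electronic energy to free energy (harmonic, 1 atm) at B3LYP-D3(BJ)/def2-SVP in the gas phase moves the barrier, counted from the reactant at its lowest located minimum, by 1.0 kcal/mol, which counts as about the same.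

B: What do the low modes do?

A: Treated after Grimme, they give a barrier of 1.5 kcal/mol in free energy (low modes after Grimme, 1 atm) above the reactant at its lowest located minimum at ωB97M-V/def2-TZVP//B3LYP-D3(BJ)/def2-SVP in the gas phase.

B: And the standard state?

A: With the harmonic modes, the other standard state gives a barrier of 2.0 kcal/mol in free energy (harmonic, 1 M) above the reactant at its lowest located minimum at ωB97M-V/def2-TZVP//B3LYP-D3(BJ)/def2-SVP in the gas phase. With the Grimme treatment, it gives a barrier of 1.5 kcal/mol in free energy (low modes after Grimme, 1 M) above the reactant at its lowest located minimum at ωB97M-V/def2-TZVP//B3LYP-D3(BJ)/def2-SVP in the gas phase.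

B: Where does the step lead?

A: The closure has a reaction energy of -49.6 kcal/mol in electronic energy between the minima at the two ends of the path at ωB97M-V/def2-TZVP//B3LYP-D3(BJ)/def2-SVP in the gas phase.

B: The geometry method gives a reaction energy of -42.0 kcal/mol in electronic energy between the minima at the two ends of the path at B3LYP-D3(BJ)/def2-SVP in the gas phase.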